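The bonds to make and break, as drawn in `CC1(C#N)C[C:8](=[O+:7][O-:6])C1>>CC1(C#N)C[C:8]2(C1)[O:7][O:6]2`: C8-O6 forms, and no bond breaks. As drawn, from left to right, this step is a closure of a carbonyl oxide to a dioxirane. The reactant has a four-membered carbon ring. C8 is one ring atom, flanked by two methylene carbons, and the ring carbon across from it carries a methyl group and a cyano group. C8 bears no hydrogen. Two oxygens run out from C8 as a chain: O7 is double-bonded to C8 and carries the formal plus charge, while the terminal O6 carries the formal minus charge. C8-O7 drops to a single bond. The product has a new three-membered ring of C8, O7 and O6, C8 now bears two oxygens and two methylene carbons, and both formal charges are gone. On geometries from B3LYP-D3(BJ)/def2-SVP throughout: electronic energies in the gas phase, with barriers from the reactant at its lowest located minimum. From M06-2X/def2-TZVP to ωB97M-V/def2-TZVP this step's barrier goes from 19.9 kcal/mol to 17.2 kcal/mol: by -2.7 kcal/mol. In its class 32 steps are computed alike, median move -2.5 kcal/mol; the middle eight tenths reach from -2.8 kcal/mol to -2.3 kcal/mol: this step lies inside that span. For a next step computed alike, put the ωB97M-V/def2-TZVP barrier at the M06-2X/def2-TZVP barrier plus the class's median, allowance 0.3 kcal/mol: in the class itself that held for eight of ten or more of the steps. With nothing added this step's barriers at M06-2X/def2-TZVP and at ωB97M-V/def2-TZVP lie 2.7 kcal/mol apart; the sum comes to 17.4 kcal/mol with the median, 0.2 kcal/mol away: within the allowance. This step does not belong to the 32 steps counted.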